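Read the drawn reaction for what stands on and beside its reacting atoms: `O=C(C(F)(F)F)[C:3]#[N+:9][S-:8].[CH2:2]=[O:7]>>O=C(C(F)(F)F)[C:3]1=[N:9][S:8][CH2:2][O:7]1`. As drawn, from left to right, this step is a 1,3-dipolar cycloaddition of a nitrile sulfide to a carbonyl group.

In the nitrile sulfide the reacting chain runs C3, N9, S8. C3 is triply bonded to N9, N9 carries the formal plus charge, and S8 carries the formal minus charge. N9 has no neighbours beyond C3 and S8, and S8 has N9 as its one neighbour. The one group on this chain stands on C3: a ketone carbonyl, attached directly, whose carbon also bears a trifluoromethyl group. That ketone oxygen and the three fluorines take part in no bond change as drawn.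

The partner is formaldehyde: C2 doubly bonded to O7, with two hydrogens on C2 and no other group on either atom.

The reacting ends of the nitrile sulfide are C3 and S8, and those of formaldehyde are O7 and C2. The labels give the pairing: O7 joins C3, and C2 joins S8. Two bonds form, C3-O7 and S8-C2. C3-N9, a triple bond on the left, is a double bond on the right, and O7-C2 drops to a single bond. No bond breaks as drawn.

What is new in the product is a five-membered ring of C3, N9, S8, C2 and O7, with the formal charges gone. C3 now bears O7 and the ketone carbonyl beside its double bond to N9, S8 links N9 to C2, and C2 keeps its two hydrogens. The ketone and its trifluoromethyl group stay outside the ring.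

Both barriers count from the separated molecules, at B3LYP-D3(BJ)/def2-SVP, with geometries and harmonic frequencies of that level, as ideal gases at 298.15 K and 1 atm each; in this class two molecules meet at the saddle point. From electronic to Gibbs free energy a barrier adds three changes: zero-point energy, thermal enthalpy, and entropy times minus the temperature. The barrier goes from 2.0 kcal/mol in electronic energy to 15.7 kcal/mol in free energy: by +13.7 kcal/mol. By itself the entropy term is +12.8 kcal/mol: two molecules that moved freely are one unit at the saddle point, and that motion is now vibration. In the 42 reactions counted for this class the median correction is +13.8 kcal/mol, four in five from +12.3 kcal/mol to +15.1 kcal/mol; here it lies inside that range. A margin of 1.5 kcal/mol around the electronic barrier plus 13.8 kcal/mol took in at least four in five of these reactions: keep it for a further reaction. 2.0 kcal/mol plus 13.8 kcal/mol makes 15.8 kcal/mol; computed: 15.7 kcal/mol; the gap, 0.1 kcal/mol, lies inside the margin.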